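`CN(C)/[CH:8]=[CH:6]/[CH:2]=[CH2:1].C[N:9]=[O:7]`

Start with the ring of atoms in which the bonds change, and follow it with your finger: C1, C2, C6, C8, N9, O7, and back to C1. At the saddle point these reacting atoms form a ring of six, and the shape is endo. Where do the atoms come from? Four of them are the carbon chain of the diene `CN(C)/[CH:8]=[CH:6]/[CH:2]=[CH2:1]`, whose C8 end bears the dimethylamino group. The other two are the nitrogen and the oxygen of the second molecule, `C[N:9]=[O:7]`, in which N9 carries a methyl group.

Now read the product, `CN(C)[C@@H:8]1[CH:6]=[CH:2][CH2:1][O:7][N:9]1C`. C8-N9 forms and C1-O7 forms; these are the two new bonds. Inside the carbon chain, C8-C6 drops to a single bond, C2-C1 drops to a single bond, and C6-C2 rises to a double bond. Across the second molecule, N9-O7 drops to a single bond. You can see all of this in the drawings alone. The nitrogen end has gone to the carbon that bears the amino group, and the oxygen end has gone to the methylene end.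

What do the drawings leave open? The height of the barrier. And a barrier always belongs to some level, so you have a second question at once: how does the number differ when the level is changed? The saddle point and the minima on both sides were optimised at B3LYP-D3(BJ)/def2-SVP, and each other level is a single point on those geometries. Before any energy, fix the convention: barriers are counted from the separated molecules; unless something else is named they are given in electronic energy, in the gas phase, at B3LYP-D3(BJ)/def2-SVP.

Take the shifts before the barriers, going through the levels one name after another. Begin with the level that keeps the same functional name: set against B3LYP-D3(BJ)/def2-SVP, B3LYP/6-31G(d)//B3LYP-D3(BJ)/def2-SVP raises the barrier, counted from the separated molecules, by 7.7 kcal/mol, both in electronic energy in the gas phase (this shift includes the effect of dropping the dispersion correction). What happens at the next one? There, set against B3LYP-D3(BJ)/def2-SVP, PBE0-D3(BJ)/def2-SVP//B3LYP-D3(BJ)/def2-SVP lowers the barrier, counted from the separated molecules, by 1.7 kcal/mol, both in electronic energy in the gas phase. And for the third, set against B3LYP-D3(BJ)/def2-SVP, ωB97X-D/def2-SVP//B3LYP-D3(BJ)/def2-SVP raises the barrier, counted from the separated molecules, by 4.1 kcal/mol, both in electronic energy in the gas phase.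

Now you are ready for the barriers themselves, in that same order of levels. For this saddle point, the barrier in electronic energy above the separated molecules in the gas phase, always with the saddle point and the minima on both sides as optimised at B3LYP-D3(BJ)/def2-SVP, comes to 5.2 kcal/mol at B3LYP-D3(BJ)/def2-SVP, 12.9 kcal/mol at B3LYP/6-31G(d), 3.5 kcal/mol at PBE0-D3(BJ)/def2-SVP and 9.2 kcal/mol at ωB97X-D/def2-SVP.

How does the other side of the step look? At the level of the geometry the calculation gives a reaction energy in electronic energy between the separate, relaxed molecules of the two sides at B3LYP-D3(BJ)/def2-SVP in the gas phase that comes to -29.2 kcal/mol. The next level yields a reaction energy in electronic energy between the separate, relaxed molecules of the two sides at B3LYP/6-31G(d)//B3LYP-D3(BJ)/def2-SVP in the gas phase that comes to -22.1 kcal/mol. Then comes a reaction energy in electronic energy between the separate, relaxed molecules of the two sides at PBE0-D3(BJ)/def2-SVP//B3LYP-D3(BJ)/def2-SVP in the gas phase that comes to -36.2 kcal/mol. The final entry is a reaction energy in electronic energy between the separate, relaxed molecules of the two sides at ωB97X-D/def2-SVP//B3LYP-D3(BJ)/def2-SVP in the gas phase that comes to -34.8 kcal/mol.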